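What number is the barrier of the step `CC(C)(C)[S@@:1](=O)[O:3][CH2:4][C:9](C(F)F)=[CH2:2]>>CC(C)(C)[S:1](=O)([CH2:2][C:9](C(F)F)=[CH2:4])=[O:3]`, when one saddle point can be quoted in several ways?

The bond C2-S1 has to form and the bond C4-O3 has to break. In the reactant, S1 carries the tert-butyl group, a doubly bonded oxygen and O3. O3 is bonded to the methylene carbon C4, and C4 is joined to C9, which bears the difluoromethyl group and the double bond to the methylene end C2. On the product side as drawn, C2-C9 drops to a single bond, C9-C4 rises to a double bond and O3-S1 rises to a double bond. At the transition state the reacting atoms S1, O3, C4, C9 and C2 form a ring of five atoms. The step drawn here, read from left to right, is a [2,3] rearrangement of an allyl sulfinate to an allyl sulfone.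

How high does the saddle point stand above the reactant? How far does that height move with the kind of energy, with the level of theory and with the medium? And where does the step end, relative to its start?

The setting, unless another is named: electronic energy, ωB97M-V/def2-TZVP//B3LYP-D3(BJ)/def2-SVP, the gas phase, with a barrier measured from the reactant at its lowest located minimum. The calculation gives a barrier that comes to 36.0 kcal/mol in electronic energy above the reactant at its lowest located minimum at ωB97M-V/def2-TZVP//B3LYP-D3(BJ)/def2-SVP in the gas phase.

Zero-point energy is the vibrational energy that a molecule keeps even at absolute zero. With this term included, the step has a barrier that comes to 34.6 kcal/mol in electronic energy with zero-point energy above the reactant at its lowest located minimum at ωB97M-V/def2-TZVP//B3LYP-D3(BJ)/def2-SVP in the gas phase. For the shift itself, at B3LYP-D3(BJ)/def2-SVP in the gas phase, electronic energy with zero-point energy in place of electronic energy lowers the barrier, counted from the reactant at its lowest located minimum, by 1.4 kcal/mol.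

Enthalpy is the next kind of energy, and here the step shows a barrier that comes to 34.3 kcal/mol in enthalpy above the reactant at its lowest located minimum at ωB97M-V/def2-TZVP//B3LYP-D3(BJ)/def2-SVP in the gas phase. Its shift has the same form: at B3LYP-D3(BJ)/def2-SVP in the gas phase, enthalpy in place of electronic energy lowers the barrier, counted from the reactant at its lowest located minimum, by 1.7 kcal/mol.

Free energy comes next, with a barrier that comes to 35.1 kcal/mol in free energy (harmonic, 1 atm) above the reactant at its lowest located minimum at ωB97M-V/def2-TZVP//B3LYP-D3(BJ)/def2-SVP in the gas phase. As for the shift, at B3LYP-D3(BJ)/def2-SVP in the gas phase, free energy (harmonic, 1 atm) in place of electronic energy moves the barrier, counted from the reactant at its lowest located minimum, by 0.9 kcal/mol: the two values count as about the same. With the low modes treated apart, the step has a barrier that comes to 35.0 kcal/mol in free energy (low modes after Grimme, 1 atm) above the reactant at its lowest located minimum at ωB97M-V/def2-TZVP//B3LYP-D3(BJ)/def2-SVP in the gas phase. A change of standard state leaves two further values: a barrier that comes to 35.1 kcal/mol in free energy (harmonic, 1 M) above the reactant at its lowest located minimum at ωB97M-V/def2-TZVP//B3LYP-D3(BJ)/def2-SVP in the gas phase and a barrier that comes to 35.0 kcal/mol in free energy (low modes after Grimme, 1 M) above the reactant at its lowest located minimum at ωB97M-V/def2-TZVP//B3LYP-D3(BJ)/def2-SVP in the gas phase.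

Now the geometries stay fixed and the functional changes. The barrier in electronic energy above the reactant at its lowest located minimum in the gas phase, always with the saddle point and the minima on both sides as optimised at B3LYP-D3(BJ)/def2-SVP, comes to 35.3 kcal/mol at B3LYP-D3(BJ)/def2-SVP, 37.3 kcal/mol at M06-2X/def2-TZVP, 29.9 kcal/mol at PBE0-D3(BJ)/def2-TZVP and 36.0 kcal/mol at ωB97M-V/def2-TZVP. Taking the first comparison, from B3LYP-D3(BJ)/def2-SVP to M06-2X/def2-TZVP//B3LYP-D3(BJ)/def2-SVP the barrier, counted from the reactant at its lowest located minimum, rises by 2.0 kcal/mol; both barriers are in electronic energy in the gas phase. For the second, from B3LYP-D3(BJ)/def2-SVP to PBE0-D3(BJ)/def2-TZVP//B3LYP-D3(BJ)/def2-SVP the barrier, counted from the reactant at its lowest located minimum, falls by 5.4 kcal/mol; both barriers are in electronic energy in the gas phase.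

Two solvents remain, each with two continuum models. For the first solvent, going from the gas phase to a conductor-like polarizable continuum model of acetonitrile at B3LYP-D3(BJ)/def2-SVP, in electronic energy, lowers the barrier, counted from the reactant at its lowest located minimum, by 2.8 kcal/mol. With its other model, going from the gas phase to the SMD (solvation model based on density) continuum model of acetonitrile at B3LYP-D3(BJ)/def2-SVP, in electronic energy, lowers the barrier, counted from the reactant at its lowest located minimum, by 2.6 kcal/mol. The second solvent comes next: going from the gas phase to a conductor-like polarizable continuum model of toluene at B3LYP-D3(BJ)/def2-SVP, in electronic energy, lowers the barrier, counted from the reactant at its lowest located minimum, by 1.5 kcal/mol. With the other model, going from the gas phase to the SMD (solvation model based on density) continuum model of toluene at B3LYP-D3(BJ)/def2-SVP, in electronic energy, lowers the barrier, counted from the reactant at its lowest located minimum, by 1.2 kcal/mol.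

Where does the step lead? The path closes with a reaction energy of 3.6 kcal/mol in electronic energy between the minima at the two ends of the path at B3LYP-D3(BJ)/def2-SVP in the gas phase. It closes with a reaction energy of -10.3 kcal/mol in electronic energy between the minima at the two ends of the path at ωB97M-V/def2-TZVP//B3LYP-D3(BJ)/def2-SVP in the gas phase.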